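A: The forecaster could see the structures, the bonds that change, the level, the medium and what was asked. It could see no number of the calculation: no energy and no distance.

B: Draw the step before we say anything about it.

A: The step runs `C[CH:7](C)[CH2:5][NH:1][OH:4]>>C[CH:7](C)[NH:1][CH2:5][OH:4]`.

B: What can be read off the drawing alone?

A: In the reactant, the methylene carbon C5 stands between C7 and N1. C7 carries two methyl groups, and N1 carries one hydrogen and the hydroxyl oxygen O4. In the product, C7 is bonded to N1 and O4 is bonded to C5. The bonds C7-N1 and C5-O4 form, while C7-C5 and N1-O4 break. The two methyl groups stay on C7, and the hydrogen stays on N1.

B: How did the forecaster picture that change?

A: The forecaster pictured a concerted double shift through a ring of four atoms. It reasoned that four bonding changes must happen together in that ring with no assisting reagent. It judged that this geometry should set the price of the step.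

B: Would the groups offer any help?

A: It reasoned that the two methyl groups could let C7 carry partial positive character. The forecaster thought that the nitrogen lone pair should ease the cleavage of N1-O4. It concluded that the concerted geometry should still keep the barrier up, and it guessed a figure for that barrier.

B: And the shape of the saddle point?

A: The forecaster expected C5-O4 to be long but on its way to a bond. It expected C7-C5 to be stretched, and it guessed a distance for each of the two. It reasoned, mistakenly, that the bonds forming and the bonds breaking would be of like strength, though an N-O single bond is in fact much weaker than a C-O or C-N bond. It argued that the cyclic array should demand balanced partial bonding. It concluded that the transition state should be central.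

B: Now the calculation. What are the energies?

A: What follows is electronic energy at ωB97M-V/def2-TZVP on geometries from B3LYP-D3(BJ)/def2-SVP in the gas phase wherever nothing else is named, with each barrier counted from the minimum at the reactant end of the path. In the calculation, the barrier in electronic energy above the minimum at the reactant end of the path in the gas phase, always with the saddle point and the minima on both sides as optimised at B3LYP-D3(BJ)/def2-SVP, comes to 87.2 kcal/mol at B3LYP-D3(BJ)/def2-SVP, 95.7 kcal/mol at M06-2X/def2-TZVP and 92.9 kcal/mol at ωB97M-V/def2-TZVP. The blind forecast of 62.0 kcal/mol for the barrier in electronic energy above the minimum at the reactant end of the path at ωB97M-V/def2-TZVP//B3LYP-D3(BJ)/def2-SVP in the gas phase came out 30.9 kcal/mol too low.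

B: And between the two ends of the path?

A: The computed step carries a reaction energy in electronic energy between the minima at the two ends of the path at ωB97M-V/def2-TZVP//B3LYP-D3(BJ)/def2-SVP in the gas phase that comes to -30.0 kcal/mol.

B: On to distances. Start with C5-O4.

A: The optimised path has C5-O4 measuring 1.40 Å at the product end of the path and C5-O4 measuring 2.06 Å at the transition state. The forecast of 1.95 Å for C5-O4 came out 0.11 Å too short, which counts as a hit.

B: C7-C5 next.

A: Here the optimised structures show C7-C5 measuring 1.54 Å at the reactant end of the path and C7-C5 measuring 2.13 Å at the transition state. The forecast of 2.05 Å for C7-C5 came out 0.08 Å too short, which counts as a hit.

B: What of the remaining two bonds?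

A: The saddle point has C7-N1 measuring 2.18 Å and N1-O4 measuring 2.05 Å.

B: What comes beyond distances?

A: By bond order is meant the Wiberg bond order in the IAO basis, by charge the IAO charge, at B3LYP-D3(BJ)/def2-SVP. For the new bonds, the bond order of C7-N1 at the transition state, 0.29, and that of C5-O4, 0.29, are about the same. For the old bonds, the bond order of C7-C5 at the transition state, 0.33, and that of N1-O4, 0.37, are about the same.

B: How far has each one travelled?

A: C7-N1 has covered 29% of the way to its product bond order at the transition state, and C5-O4 has covered 28% of the way to its product bond order. C7-C5 has covered 67% of the way to its product bond order, and N1-O4 has covered 66% of the way to its product bond order.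

B: What is the sequence along the path?

A: Along the path C7-N1 lags behind C7-C5, and along the path C7-C5 changes before C5-O4.

B: How many stages does the path have?

A: The path has a single stage.

B: What do the charges on the atoms of the new carbon-oxygen bond do?

A: The charges run from -0.47 e on O4 at the reactant end of the path to -0.70 e on O4 at the transition state. Beside them, the charges run from -0.12 e on C5 at the reactant end of the path to 0.02 e on C5 at the transition state.

B: And the four bonds as a set?

A: The four forming and breaking bonds have made 47% of their change in bond order on average. The blind forecast that the transition state would be central holds: this is a central transition state.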